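The bonds at stake in `C/[C:7](N)=[C:3](N)/[N:8]=[C:9](\C)N>>C[C:7]1(N)[C:3](N)=[N:8][C:9]1(C)N` can be read off the two structures. C9-C7 is the one new bond, and it closes a four-membered ring of C7, C3, N8 and C9 in the product. C3-C7 drops to a single bond, C3-N8 rises to a double bond, and C9-N8 drops to a single bond. C7 and C9 each carry a methyl group and an amino group, C3 carries an amino group, and all of these stay on their atoms. In the reactant, C7 and C9 are the two ends of the open stretch C7, C3, N8, C9, so the new bond joins the ends of that stretch. At the saddle point, the reacting atoms form a ring of four atoms. How high does that saddle point stand above the reactant, and where does the product lie? How far do these numbers differ from one level of theory to another?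

The saddle point and the minima on both sides were optimised at B3LYP-D3(BJ)/def2-SVP, and every other level here is a single point on those geometries. Unless something else is named, an energy here is an electronic energy at B3LYP-D3(BJ)/def2-SVP in the gas phase, and a barrier is counted from the minimum at the reactant end of the path. For the ring closure, the calculation finds a barrier of 34.4 kcal/mol in electronic energy above the minimum at the reactant end of the path at B3LYP-D3(BJ)/def2-SVP in the gas phase. The step as a whole carries a 7.2 kcal/mol reaction energy in electronic energy between the minima at the two ends of the path at B3LYP-D3(BJ)/def2-SVP in the gas phase.

The next level differs from the geometry's own by the dispersion term. Here the ring closure comes with a barrier of 35.1 kcal/mol in electronic energy above the minimum at the reactant end of the path at B3LYP/def2-SVP//B3LYP-D3(BJ)/def2-SVP in the gas phase. The step as a whole then carries a 7.7 kcal/mol reaction energy in electronic energy between the minima at the two ends of the path at B3LYP/def2-SVP//B3LYP-D3(BJ)/def2-SVP in the gas phase. At B3LYP-D3(BJ)/def2-SVP, in electronic energy, the D3(BJ) dispersion term moves the barrier, counted from the minimum at the reactant end of the path, by 0.7 kcal/mol, which counts as about the same.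

Two levels remain, and they share a basis set. What does each give for the barrier and for the reaction energy, and what is its shift against the geometry's own level? The optimised structures yield a barrier of 36.1 kcal/mol in electronic energy above the minimum at the reactant end of the path at M06-2X/def2-TZVP//B3LYP-D3(BJ)/def2-SVP in the gas phase. Beside it stands a 4.8 kcal/mol reaction energy in electronic energy between the minima at the two ends of the path at M06-2X/def2-TZVP//B3LYP-D3(BJ)/def2-SVP in the gas phase. In electronic energy in the gas phase, the change from B3LYP-D3(BJ)/def2-SVP to M06-2X/def2-TZVP//B3LYP-D3(BJ)/def2-SVP raises the barrier, counted from the minimum at the reactant end of the path, by 1.7 kcal/mol. The remaining level yields a barrier of 34.3 kcal/mol in electronic energy above the minimum at the reactant end of the path at ωB97M-V/def2-TZVP//B3LYP-D3(BJ)/def2-SVP in the gas phase. Beside that stands a 1.3 kcal/mol reaction energy in electronic energy between the minima at the two ends of the path at ωB97M-V/def2-TZVP//B3LYP-D3(BJ)/def2-SVP in the gas phase. In electronic energy in the gas phase, the change from B3LYP-D3(BJ)/def2-SVP to ωB97M-V/def2-TZVP//B3LYP-D3(BJ)/def2-SVP moves the barrier, counted from the minimum at the reactant end of the path, by 0.0 kcal/mol, which counts as about the same.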